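In `CC(C)/[CH:6]=[S+:3]/[O-:7].C[C:2](C(F)F)=[CH2:4]>>CC(C)[C@@H:6]1[S:3][O:7][C@@:2](C)(C(F)F)[CH2:4]1`, an isopropyl group and a hydrogen sit on C6, the carbon end of the sulfine, while a methyl and a difluoromethyl group sit on C2 of the alkene, whose other end, C4, is a methylene.

The step drawn here, read from left to right, is a 1,3-dipolar cycloaddition of a sulfine (a thiocarbonyl oxide) to an alkene. This sulfine has two forms, and this step starts from the one with the larger group on carbon across from the oxygen; its barrier and reaction energy count from that form alone.

The sulfine is a chain of three atoms: C6 is double-bonded to S3, which carries a formal positive charge, and S3 is bonded to O7, which carries a formal negative charge. In the alkene, C2 and C4 share the double bond. Two bonds form: C6-C4 joins the isopropyl-bearing carbon to the methylene, and O7-C2 joins the oxygen to the carbon bearing the methyl and difluoromethyl groups. C6-S3 drops to a single bond, and C4-C2 drops to a single bond. At the saddle point the five reacting atoms form a ring, endo with methyl as the reference group. The product is a ring of C6, S3, O7, C2 and C4, in which S3 and O7 bear no formal charge and C6 and C2 are stereocentres.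

In this class two molecules meet at the saddle point; its barriers here are measured from the separated molecules, at B3LYP-D3(BJ)/def2-SVP, gas phase, on that level's own geometries and harmonic frequencies. A barrier with zero-point energy is the electronic barrier plus the change in the energy that vibrations retain at absolute zero. This step's barrier goes from 4.8 kcal/mol in electronic energy to 6.2 kcal/mol with zero-point energy: by +1.4 kcal/mol. 491 of this class's steps give a median correction of +1.5 kcal/mol; their middle four fifths span +1.3 kcal/mol to +1.8 kcal/mol; the step told here lies inside that range. To estimate a further step of this class, add 1.5 kcal/mol to its electronic barrier and expect to be within 0.3 kcal/mol, as for at least four in five counted steps. Applied here the rule yields 6.3 kcal/mol, the calculation 6.2 kcal/mol; that leaves 0.1 kcal/mol, which is inside the margin. The def2-SVP basis is too small for the bonds of oxidised sulfur. With the geometries unchanged, a better level, ωB97M-V/def2-TZVP, gives this step an electronic barrier of 16.3 kcal/mol.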